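`O=[C:8]=[CH:7]Br.C[C:5]1=[CH:9]C1`

A bromine atom sits on C7, a methyl group on C5 and a hydrogen on C9, and a methylene group links C5 and C9 in the step drawn as `O=[C:8]=[CH:7]Br.C[C:5]1=[CH:9]C1>>C[C@:5]12C[C@H:9]1[C@@H:7](Br)[C:8]2=O`.

As drawn, from left to right, this step is a [2+2] cycloaddition of a ketene with an alkene to a cyclobutanone.

What are the two molecules on the left? The ketene is bromoketene, its two adjacent double bonds running from the oxygen through C8 to C7. The alkene is a methylcyclopropene, with its double bond C5-C9 inside a three-membered ring.

What stands on the right? There is one molecule, a cyclobutanone with C5, C9, C7 and C8 as its four ring atoms and a three-membered ring fused to it at C5-C9. The drawing gives each of C5, C9 and C7 a fixed configuration.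

Which bonds are new, and which are gone? Two bonds form: C7-C9 joins the brominated ketene carbon to the alkene carbon with the hydrogen, and C8-C5 joins the carbonyl carbon to the alkene carbon with the methyl group. C7-C8 drops to a single bond, and C5-C9 drops to a single bond.

The class is one in which two molecules become one; the level is B3LYP-D3(BJ)/def2-SVP in the gas phase, for geometries and harmonic frequencies too; the two reaction energies told here are taken between the separate, relaxed molecules of the two sides, as the product side's energy less the reactant side's; free energies are for ideal gases at 298.15 K, each species at 1 atm.

A correction of +18.1 kcal/mol leads from this step's reaction energy of -59.4 kcal/mol in electronic energy to -41.3 kcal/mol in free energy.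

The entropy term alone comes to +14.7 kcal/mol: the product is one molecule where two moved and turned freely, and that motion is now vibration; zero-point energy and thermal enthalpy make up the other +3.4 kcal/mol of the correction.

For the 22,021 computed steps of whatever class in which two molecules become one, the largest with 28 non-hydrogen atoms, the median correction is +18.1 kcal/mol, four in five from +16.1 kcal/mol to +19.7 kcal/mol; without a class to go by, the estimate is the electronic reaction energy plus 18.1 kcal/mol, give or take 2.0 kcal/mol. That margin comes from the classes counted, most of them cycloadditions, and does not hold for every class: many steps that join two molecules add only about 15 kcal/mol.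

Among 85 counted steps of this class the median correction is +17.1 kcal/mol; +16.0 kcal/mol to +18.3 kcal/mol holds four in five; this step lies inside that range.

The reaction energy in free energy of a further step of this class is estimated by its electronic reaction energy plus 17.1 kcal/mol, the margin being 1.2 kcal/mol, as far as that range reaches from the median; what the margin covers is the correction's spread, not the error of a reaction energy.

For this step the coarser estimate, -41.3 kcal/mol, meets the computed value to the tenth.

With the class's median instead, -59.4 kcal/mol plus 17.1 kcal/mol makes -42.3 kcal/mol, 1.0 kcal/mol away from the computed -41.3 kcal/mol, inside the class's margin of 1.2 kcal/mol; here the coarser rule comes nearer.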